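A first glance at `Brc1ccc([C@H:2]([CH2:5][CH:7]=[CH2:3])[CH:8]=[CH2:6])cc1>>Brc1ccc(/[CH:2]=[CH:8]\[CH2:6][CH2:3][CH:7]=[CH2:5])cc1` finds a chain of six carbons with a double bond at each end. The chain runs C3, C7, C5, C2, C8, C6. The forecaster thought of one concerted shift through a cyclic transition state.

As drawn, from left to right, this step is a Cope rearrangement.

The drawing fixes what must change. C3-C6 forms and C5-C2 breaks. C7-C5 rises to a double bond, and so does C2-C8. C3-C7 drops to a single bond, and so does C8-C6. In the reactant, C5 is a methylene carbon between C2 and the double bond C3-C7, while C8 and C6 make up the vinyl group on C2. C2 also bears the bromophenyl group, so the aryl ring stands at one end of the bond that breaks. In the product, C3 and C6 are methylene carbons joined to each other, C5 is a methylene end of the double bond C7-C5, and the aryl ring is attached to the double bond C2-C8. The reacting atoms of the transition state treated here form a ring of six, and they lie roughly as in the boat form of cyclohexane, not as in its chair form.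

The forecaster argued that this boat should cost more than the chair because its two allyl halves would be eclipsed and its central carbons C8 and C7 would repel each other. It reasoned that C2 would carry allyl-radical-like character in the transition state. The forecaster thought that the aryl group should delocalize the developing spin density and that the barrier should lie beneath that of the unsubstituted parent. The forecaster reasoned that its barrier should be the chair barrier of the parent plus a boat penalty minus an aryl stabilization. The forecaster expected the aryl group to loosen the transition state. The breaking bond C5-C2 should be stretched further than the forming bond C3-C6. The forecaster judged that both partial bonds would stand at a comparable stage. The forecaster concluded that the transition state would be central.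

Now the energies. For all that comes, the level is ωB97M-V/def2-TZVP//B3LYP-D3(BJ)/def2-SVP in the gas phase, the energies are given in electronic energy with zero-point energy and a barrier is counted from the minimum at the reactant end of the path, unless something else is named. The climb from the reactant comes out as a barrier of 45.6 kcal/mol above the minimum at the reactant end of the path, in electronic energy with zero-point energy at ωB97M-V/def2-TZVP//B3LYP-D3(BJ)/def2-SVP in the gas phase. The blind forecast of 38.0 kcal/mol for the barrier in electronic energy with zero-point energy above the minimum at the reactant end of the path at ωB97M-V/def2-TZVP//B3LYP-D3(BJ)/def2-SVP in the gas phase lies 7.6 kcal/mol under the calculated value. The balance of the whole step is a -1.5 kcal/mol reaction energy between the minima at the two ends of the path, in electronic energy with zero-point energy at ωB97M-V/def2-TZVP//B3LYP-D3(BJ)/def2-SVP in the gas phase.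

The next question is how far the bonds have come at the saddle point. Here, by bond order is meant the Wiberg bond order in the IAO basis, by charge the IAO charge, at B3LYP-D3(BJ)/def2-SVP. The two bonds that form and break carry a bond order of 0.32 for C3-C6 at the transition state and a bond order of 0.35 for C5-C2. Beside them, the calculation has a bond order of 1.47 for C7-C5 and a bond order of 1.39 for C2-C8. The remaining pair shows a bond order of 1.51 for C3-C7 and a bond order of 1.54 for C8-C6. Expressed as progress, C3-C6 has covered 32% of the way to its product bond order, and C5-C2 has covered 64% of the way to its product bond order. The two forming and breaking bonds have made 48% of their change in bond order on average. The blind forecast that the transition state would be central holds: this is a central transition state.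

A closer reading of the same structure gives further detail. At the transition state, C3-C6 is less advanced than C5-C2, with a synchronicity of 0.67 at the transition state. The path has a single stage, and along the path C5-C2 changes before C3-C6. The saddle point has a single imaginary frequency of 421i cm-1. Within that motion, of the stretching of the two forming and breaking bonds in the imaginary mode, C3-C6 makes up 51%.

The charges on the carbons of the breaking bond can be read at both places. For the aryl-bearing carbon, the path runs from -0.10 e on C2 at the reactant end of the path to -0.13 e on C2 at the transition state. For its partner, the path runs from -0.24 e on C5 at the reactant end of the path to -0.26 e on C5 at the transition state.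

The lengths of the two reacting bonds remain. The breaking bond starts from C5-C2 measuring 1.54 Å at the reactant end of the path and reaches C5-C2 measuring 2.31 Å at the transition state. The forecast of 2.30 Å for C5-C2 is 0.01 Å shorter than the calculated value and counts as a hit. The forming bond arrives at C3-C6 measuring 1.55 Å at the product end of the path, and its saddle-point value is C3-C6 measuring 2.35 Å at the transition state. The forecast of 2.20 Å for C3-C6 is 0.15 Å shorter than the calculated value and counts as a hit.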